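The azide `N#Cc1ccc([N:1]=[N+:2]=[N-:4])cc1` carries a para-cyanophenyl ring on N1, while N4 is the free end of the three-nitrogen chain and N2 sits between them. The cyclopropene `C[C:6]1=[CH:9]C1` is a ring of three carbons whose double bond joins C6, which bears a methyl group, to C9, which bears only a hydrogen. The two ends of each partner are unlike, so there are two ways of joining them. On the path called methyl-bearing carbon at substituted nitrogen, N1-C6 forms and N4-C9 forms, which gives `C[C@:6]12C[C@H:9]1[N:4]=[N:2][N:1]2c1ccc(C#N)cc1`. On the path called methyl-bearing carbon at terminal nitrogen, N1-C9 forms and N4-C6 forms, which gives `C[C@@:6]12C[C@@H:9]1[N:1](c1ccc(C#N)cc1)[N:2]=[N:4]2`. In both products the three nitrogens and the two carbons make up a new ring that shares the C6-C9 edge with the cyclopropane left behind, and the reacting atoms form a ring of five atoms at each transition state.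

The question is which orientation has the smaller barrier. The forecaster reasoned that the cyano group would make the azide the electron-poor partner and that the methyl group would make the cyclopropene the electron-rich one. The filled orbital of the alkene and the empty orbital of the azide should then decide the orientation. The forecaster thought that the empty orbital of the azide would weigh most on N4 and that the filled orbital of the alkene would weigh most on C9. Joining these two atoms should leave N1 to bond to C6. The forecaster judged that the meeting of the aryl-bearing nitrogen with the methyl-bearing carbon would count for little against this. The forecaster expected that the path with the methyl-bearing carbon at the substituted nitrogen would have the lower barrier.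

For all energies that follow, the level is ωB97M-V/def2-TZVP//B3LYP-D3(BJ)/def2-SVP in the gas phase and the energies are given in electronic energy, unless something else is named; a barrier is counted from the separated molecules. On the barriers: the blind forecast that the methyl-bearing carbon at substituted nitrogen path would have the lower barrier does not hold: the barrier in electronic energy above the separated molecules at ωB97M-V/def2-TZVP//B3LYP-D3(BJ)/def2-SVP in the gas phase on the methyl-bearing carbon at substituted nitrogen path, 14.7 kcal/mol, and that on the methyl-bearing carbon at terminal nitrogen path, 15.1 kcal/mol, are about the same.

The two saddle points can now be taken in turn, beginning with the distances between the atoms that are to be joined. The optimised structure has 2.35 Å for N1-C6 and 2.17 Å for N4-C9 at the transition state of the methyl-bearing carbon at substituted nitrogen path. Its rival shows 2.29 Å for N1-C9 and 2.21 Å for N4-C6 at the transition state of the methyl-bearing carbon at terminal nitrogen path. How far the new bonds have come is read from bond orders, and the bond orders are of Wiberg's kind, in the IAO basis, at B3LYP-D3(BJ)/def2-SVP. By this count the mean share of their change in bond order that the two forming bonds have made at the transition state of the methyl-bearing carbon at substituted nitrogen path, 24%, and that at the transition state of the methyl-bearing carbon at terminal nitrogen path, 25%, are about the same, and the transition state is early in both paths. How evenly the changes in bonding are spread over the ring is a separate question: the synchronicity at the transition state of the methyl-bearing carbon at terminal nitrogen path, 0.94, is larger than that at the transition state of the methyl-bearing carbon at substituted nitrogen path, 0.84.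

On the product side, the reaction energy in electronic energy between the separate, relaxed molecules of the two sides at ωB97M-V/def2-TZVP//B3LYP-D3(BJ)/def2-SVP in the gas phase on the methyl-bearing carbon at terminal nitrogen path, -56.6 kcal/mol, is lower than that on the methyl-bearing carbon at substituted nitrogen path, -54.9 kcal/mol. The barriers at the level of the geometries give a second view of the fork: the barrier in electronic energy above the separated molecules at B3LYP-D3(BJ)/def2-SVP in the gas phase on the methyl-bearing carbon at substituted nitrogen path, 8.7 kcal/mol, and that on the methyl-bearing carbon at terminal nitrogen path, 9.4 kcal/mol, are about the same. Back at the main level, the barrier in electronic energy above the separated molecules at ωB97M-V/def2-TZVP//B3LYP-D3(BJ)/def2-SVP in the gas phase of the methyl-bearing carbon at terminal nitrogen path and that of the methyl-bearing carbon at substituted nitrogen path lie 0.4 kcal/mol apart, which counts as about the same. In the calculation, the methyl-bearing carbon at substituted nitrogen path and the methyl-bearing carbon at terminal nitrogen path lie too close to name a winner.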